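Reading `C1CC(/[CH:3]=[S+:5]/[O-:2])C1.CC(=O)[C:9]#[CH:4]>>CC(=O)[C:9]1=[CH:4][C@@H:3](C2CCC2)[S:5][O:2]1` from the left, a cyclobutyl group and a hydrogen sit on C3 of the sulfine, with S5 next to C3 and O2 on S5, while in the alkyne C4 carries a hydrogen and C9 an acetyl group.

The step drawn here, read from left to right, is a 1,3-dipolar cycloaddition of a sulfine (a thiocarbonyl oxide) to an alkyne.

This sulfine has two forms, and this step starts from the one with the larger group on carbon across from the oxygen; its barrier and reaction energy count from that form alone.

The sulfine `[O-:2]/[S+:5]=[CH:3]/C1CCC1` is a neutral molecule, drawn with a formal plus charge on S5 and a formal minus charge on O2. The alkyne `[CH:4]#[C:9]C(C)=O` is a ketone whose carbonyl carbon is bonded directly to C9. Two bonds form: C3-C4 joins the sulfine carbon to the alkyne's hydrogen-bearing end, and O2-C9 joins the sulfine oxygen to the acetyl-bearing end. C3-S5, drawn double in the sulfine, drops to a single bond. C4-C9, drawn triple in the alkyne, is drawn double in the product `CC(=O)[C:9]1=[CH:4][C@@H:3](C2CCC2)[S:5][O:2]1`. This product is a five-membered ring of C9, C4, C3, S5 and O2, drawn with no formal charges. C3 is a stereocentre there, drawn with one configuration.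

A solvent model enters by single points alone, on the geometries optimised in the gas phase; every barrier is taken from the separated molecules; the barriers told here are electronic energies, all at B3LYP-D3(BJ)/def2-SVP.

From the gas phase to a conductor-like polarizable continuum model of toluene this step's barrier goes from 6.4 kcal/mol to 7.5 kcal/mol, a shift of +1.1 kcal/mol with the change of medium.

Across the 695 steps counted in this class, this change of medium moves the barrier by +1.7 kcal/mol in the median; +0.9 kcal/mol to +2.3 kcal/mol covers eight of ten steps; this step is one of the counted; it lies within that span.

When a further step of the class is taken up, the barrier in the gas phase plus 1.7 kcal/mol serves as the estimate of the one in the conductor-like model of toluene, in most cases within 0.8 kcal/mol (so far does the span reach from its median); such a margin leaves the continuum model's own error aside.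

On the present step 6.4 kcal/mol plus 1.7 kcal/mol comes out at 8.1 kcal/mol, while the conductor-like model of toluene gives 7.5 kcal/mol, a distance of 0.6 kcal/mol, inside the margin; the barrier in the gas phase, left as it is, lies 1.1 kcal/mol from the value computed in the conductor-like model of toluene.

How often such an estimate holds was counted on some computed cases of the class; for further cases it may hold less often.

A basis as small as def2-SVP describes oxidised sulfur poorly. B3LYP-D3(BJ)/def2-SVP puts this step's gas-phase barrier too low: on the same geometries ωB97M-V/def2-TZVP gives 17.9 kcal/mol.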